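The forecaster could see the two drawn structures, the list of bonds that change, and the method to be used. It had no energy, no distance and no bond order from the calculation. The starting material is the open chain `C[C:7](/[CH:6]=[CH:4]\N)=[C:9](\C)N`, and the product is the four-membered ring `C[C:7]1=[CH:6][C@@H:4](N)[C@:9]1(C)N`. Reading the drawings, C9-C4 forms and closes the ring. C9-C7 drops to a single bond, C7-C6 rises to a double bond, and C6-C4 drops to a single bond. C4 carries an amino group and a hydrogen. C9 carries an amino group and a methyl group, and in the product it has four non-hydrogen neighbours.

The forecaster reasoned that the ends of the chain would have to twist toward each other to make the new bond. It thought that packing a methyl group and two amino groups around that bond should cost energy in the ring and on the way to it. The forecaster argued that the amino groups should stabilise the open chain through conjugation, and that this help would be partly given up as the ends change shape. From these points it expected a high barrier, somewhat above that of the unsubstituted parent. The forecaster assumed that closing the small ring would cost energy overall, so it expected a transition state resembling the product, a late one. The new bond should then be on its way, it thought, yet still longer than a normal single bond.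

Now to the geometry of the saddle point, where the reacting atoms form a ring of four atoms and the path runs in one stage. The optimised structure has C9-C4 measuring 2.28 Å at the transition state, against C9-C4 measuring 1.60 Å at the product end of the path. On that distance, the blind forecast of 2.15 Å for C9-C4 at the transition state was 0.13 Å too short, which counts as a hit.

How far along are the four bonds at that point? A word on terms: by bond order is meant the Wiberg bond order in the IAO basis, by charge the IAO charge, at B3LYP-D3(BJ)/def2-SVP. The new bond appears as C9-C4 with a bond order of 0.44 at the transition state, and the bond next to it as C9-C7 with a bond order of 1.19. The other two sides of the ring are C7-C6 with a bond order of 1.58 and C6-C4 with a bond order of 1.30. Counted as progress, C9-C4 stands at 46% of its change in bond order. The blind forecast that the transition state would be late does not hold: this is a central transition state.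

That leaves the energies, and the convention comes before them: barriers are counted from the minimum at the reactant end of the path; unless something else is named they are given in electronic energy, in the gas phase, at M06-2X/def2-TZVP//B3LYP-D3(BJ)/def2-SVP. Between open chain and ring the calculation finds a reaction energy of 16.1 kcal/mol in electronic energy between the minima at the two ends of the path at M06-2X/def2-TZVP//B3LYP-D3(BJ)/def2-SVP in the gas phase. For the climb itself, two other methods were tried on the same structures, giving a barrier of 59.7 kcal/mol in electronic energy above the minimum at the reactant end of the path at B3LYP-D3(BJ)/def2-SVP in the gas phase. The second of them yields a barrier of 61.9 kcal/mol in electronic energy above the minimum at the reactant end of the path at ωB97M-V/def2-TZVP//B3LYP-D3(BJ)/def2-SVP in the gas phase. The reference method returns a barrier of 63.5 kcal/mol in electronic energy above the minimum at the reactant end of the path at M06-2X/def2-TZVP//B3LYP-D3(BJ)/def2-SVP in the gas phase. Against this value, the blind forecast of 38.0 kcal/mol for the barrier in electronic energy above the minimum at the reactant end of the path at M06-2X/def2-TZVP//B3LYP-D3(BJ)/def2-SVP in the gas phase was 25.5 kcal/mol too low.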